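`CC(=O)O[C@H:1]1[CH:3]=[C:2](C)[O:7]1`

The bonds to make and break sit at O7, C1, C2 and C3 in this line: `CC(=O)O[C@H:1]1[CH:3]=[C:2](C)[O:7]1>>CC(=O)O/[CH:1]=[CH:3]/[C:2](C)=[O:7]`. O7-C1 breaks. No bond forms between atoms that were apart. O7-C2 rises to a double bond, C3-C1 rises to a double bond, and C2-C3 drops to a single bond.

As a synthetic chemist I start with the reactant, `CC(=O)O[C@H:1]1[CH:3]=[C:2](C)[O:7]1`. It is a four-membered ring of C1, C3, C2 and O7, with one oxygen in the ring. C1 is the stereocentre: it bears a hydrogen, the acetoxy group, O7 and C3. C2 bears the methyl group and is joined to O7 on one side and to C3 on the other, through the ring double bond. C3 bears one hydrogen.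

Now walk round the ring. O7 holds two carbons, C1 and C2. Once O7-C1 breaks, the ring is open and O7 stays on C2 alone, as the oxygen of a ketone that still carries the methyl group. C1 ends with a double bond to C3, keeps its hydrogen and the acetoxy group, and is no longer a stereocentre.

The product, `C[C:2](=[O:7])/[CH:3]=[CH:1]/OC(C)=O`, is an open chain, with the methyl ketone at one end and the acetoxy group at the other. Across the double bond between C1 and C3 it is drawn trans, with the acetoxy oxygen and C2 on opposite sides. Nothing else takes part. The acetyl part of the acetoxy group is the same on both sides, no hydrogen moves, and no atom is gained or lost, so the step is an isomerisation.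

The practical question is what it costs to open this ring.

No structure was relaxed in a solvent: each number there rests on single points at the gas-phase geometries and is set against the gas phase; energies are electronic, at B3LYP-D3(BJ)/def2-SVP, the barrier counted from the minimum at the reactant end of the path; 0.5 kcal/mol or less counts as about the same. For this ring opening the calculation finds a barrier of 17.2 kcal/mol in the gas phase. With the conductor-like model, acetonitrile lowers the barrier by 0.9 kcal/mol; toluene lowers it by 0.5 kcal/mol: the second counts as about the same as in the gas phase. With SMD, acetonitrile lowers the barrier by 0.7 kcal/mol; toluene lowers it by 0.2 kcal/mol: the second counts as about the same as in the gas phase. Which of the two continuum models is used, the conductor-like one or SMD, moves the barrier by no more than 0.5 kcal/mol for either solvent. The charges are IAO charges. The labelled atoms are the ring atoms of the reactant as drawn, C1, C3, C2 and O7, and at them O7-C1 breaks, O7-C2 rises to a double bond, C3-C1 rises to a double bond and C2-C3 drops to a single bond. The labelled atoms bear 0.15 e more charge, whatever its sign, at the transition state than at the reactant end of the path. Of every 100 steps computed alike whose labelled atoms bear over 0.10 e more charge, signs aside, at the transition state, acetonitrile in the conductor-like model lowers the barrier in 64, leaves it about the same in 20 and raises it in 16: this step is one of the 64 with the lower barrier; in SMD acetonitrile lowers this step's barrier.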